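`Clc1ccccc1[C:4]([CH:2]=[C:5]=[O:3])=[O:7].C[CH:1]=[O:6]`

Notes to self, starting from the drawing: an ortho-chlorophenyl group sits on the ketone carbon C4, a ketene unit is attached to C4 through C2, a carbon bearing one hydrogen, and a methyl group sits on the aldehyde carbon C1. The step as drawn: `Clc1ccccc1[C:4]([CH:2]=[C:5]=[O:3])=[O:7].C[CH:1]=[O:6]>>C[C@@H:1]1[O:7][C:4](c2ccccc2Cl)=[CH:2][C:5](=[O:3])[O:6]1`. As drawn, from left to right, this step is a [4+2] cycloaddition of an alpha-oxoketene with a carbonyl compound to a 1,3-dioxin-4-one.

The left side has two molecules. The first is the ketene, where O7 is the ketone oxygen on C4 and C5 is the ketene carbon, the one carrying O3. The second is acetaldehyde, with O6 as its carbonyl oxygen. The right side has one molecule, and it contains a new six-membered ring made of four carbon atoms and two oxygen atoms.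

Two bonds form. O7-C1 is a new bond from the ketone oxygen to the aldehyde carbon, and C5-O6 is a new bond from the ketene carbon to the aldehyde oxygen. No pair of atoms loses its connection; what goes is double bonds. O7-C4 drops to a single bond, C2-C5 drops to a single bond, and C1-O6 drops to a single bond. C4-C2 rises to a double bond, and the ortho-chlorophenyl group sits on the C4 end of it. C1 is an acetal carbon on the right side, bonded to both ring oxygens through O7-C1 and C1-O6, and it is a stereocentre with one configuration drawn. C5 is the carbonyl carbon of a cyclic ester on the right side, with O6 as the ring oxygen of that ester.

The level is B3LYP-D3(BJ)/def2-SVP in the gas phase, for geometries and harmonic frequencies too; the class is one in which two molecules become one; the two reaction energies told here are taken between the separate, relaxed molecules of the two sides, as the product side's energy less the reactant side's. This step has an electronic reaction energy of -34.1 kcal/mol; with zero-point energy it stands at -28.4 kcal/mol: a correction of +5.7 kcal/mol. The correction is a change in zero-point energy, the energy that every vibration keeps even at absolute zero: one molecule made from two has more vibrations than the two had together. Class aside, over 22,029 computed steps in which two molecules become one, none larger than 28 non-hydrogen atoms, around a median of +4.5 kcal/mol, four in five of the corrections lie from +3.4 kcal/mol to +5.6 kcal/mol; without a class to go by, the estimate is the electronic reaction energy plus 4.5 kcal/mol, give or take 1.1 kcal/mol. That count is mostly of cycloadditions, though, and a whole class of any kind can lie outside its margin. Counting this class alone, 473 steps give a median correction of +5.1 kcal/mol, four in five between +4.4 kcal/mol and +6.4 kcal/mol; this step's own correction lies inside that range. On a further step of the class the estimate of the reaction energy with zero-point energy is its electronic reaction energy plus 5.1 kcal/mol, give or take 1.3 kcal/mol (how far that range reaches from its median); it is the correction's spread that the margin measures: how accurate the reaction energy is at this level is another matter. For this step the count of molecules alone leads to -29.6 kcal/mol, the calculation to -28.4 kcal/mol: a gap of 1.2 kcal/mol, outside the count's margin of 1.1 kcal/mol. By the class's median, -34.1 kcal/mol plus 5.1 kcal/mol, the estimate for this step is -29.0 kcal/mol: a gap of 0.6 kcal/mol to the computed -28.4 kcal/mol, inside the class's margin of 1.3 kcal/mol; of the two the class's rule lands nearer.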